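The bonds to be made and broken, by their atom labels, can be read straight off the drawing: `Clc1ccccc1[C:3]([CH:9]=[C:6]=[O:8])=[O:4].[CH:5]#[CH:1]>>Clc1ccccc1-[c:3]1[cH:9][c:6](=[O:8])[cH:1][cH:5][o:4]1`. As drawn, from left to right, this step is a [4+2] cycloaddition of an alpha-oxoketene with an alkyne to a 4H-pyran-4-one.

On the left stand two molecules, `[O:8]=[C:6]=[CH:9][C:3](=[O:4])c1ccccc1Cl` and `[CH:5]#[CH:1]`; on the right stands one, `[O:8]=[c:6]1[cH:1][cH:5][o:4][c:3](-c2ccccc2Cl)[cH:9]1`. Two bonds form, O4-C5 and C6-C1. Both run between the two starting molecules: O4 and C6 belong to the alpha-oxoketene, C5 and C1 to the alkyne. Nothing breaks outright. Every atom that goes in comes out in the one product, and the other bonds that change do so by changing order.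

Walk along the alpha-oxoketene atom by atom. C3 is a carbonyl carbon: it holds O4 by a double bond, C9 by a single bond, and a benzene ring as its third neighbour. That benzene ring carries a chlorine on the carbon next to the one joined to C3. C9 carries one hydrogen and stands between C3 and C6. C6 is the ketene carbon, double-bonded to C9 on one side and to O8 on the other, and it carries no hydrogen. The alkyne is the bare parent: C5 and C1 are joined by a triple bond, each carries one hydrogen, and neither has any other group.

Now the product. Its new ring has six atoms, five carbons and one oxygen. It runs O4, C3, C9, C6, C1, C5 and back to O4. O4-C3 drops to a single bond, so O4 ends up as the ring oxygen, held between C3 and C5. C3-C9 rises to a double bond. C9-C6 drops to a single bond. The triple bond C5-C1 comes out as a double bond in the ring. O8 stays on C6 as the carbonyl oxygen, outside the ring and across it from O4. The chlorinated benzene ring stays on C3, the ring carbon next to O4. C9, C1 and C5 each keep their one hydrogen.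

A bond's progress is the share made of its change in Wiberg bond order from end to end of the path; the energies, electronic, in the gas phase, at B3LYP-D3(BJ)/def2-SVP, count from the complex of the two partners. 20.1 kcal/mol is the barrier, -58.8 kcal/mol the reaction energy. The saddle point in numbers: O4-C5 2.18 Å (bond order 0.20) and C6-C1 2.08 Å (bond order 0.33). There the two forming bonds have come 24% of their way on the mean; in its class, 244 steps computed alike, the median is 24% and eight of ten lie between 15% and 27%: this step lies inside that span. Cut in two at their median reaction energy, -58.4 kcal/mol, these steps part so: the more downhill half has its saddle points at a median of 23%, the other half at 25%: in this class the bonds have come less far at the saddle points of the more downhill steps; this step is of the more downhill half. The 154 classes computed alike, cut in three by their median reaction energies: in the most downhill third (-108.0 kcal/mol to -35.0 kcal/mol) the classes' saddle points lie at a median of 26%, in the middle third at 39%, in the third at the uphill end (-10.0 kcal/mol to +38.3 kcal/mol) at 51%; this step's class, at -58.4 kcal/mol, is of the first third; for related steps textbooks know this direction, the more downhill the earlier the saddle point, as the Hammond postulate. Of every 100 steps of this step's class 0 have the bond in O4-C5's place further along at the saddle point, 67 the one in C6-C1's place, and in 33 the two are level or no call can be made; for this step no call can be made. Within 9 points of the median of this step's class: there lie eight of ten or more of its steps, and so much a next step of the class has to allow for; less far the more downhill that next step is.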